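Look at `C/[CH:1]=[CH:6]/[CH2:4][S@@:2](C)=[O:7]` before you think about any energy. What sits on the reacting atoms? S2 carries a methyl group and the oxygen O7, and it is tied through the methylene carbon C4 to an alkene, C6 and C1, with a methyl group on C1. In the product `[CH2:4]=[CH:6][C@H:1](C)[O:7][S:2]C` the oxygen holds C1 and the alkene stands at the chain's end. So C1-O7 forms and C4-S2 breaks, while C1-C6 drops to a single bond and C6-C4 rises to a double bond. Count the atoms involved: S2, O7, C1, C6 and C4 make a ring of five at the transition state.

How high should the climb be? The forecaster reasoned that both bond events would run through one cyclic transition state. It reasoned that the breaking bond to sulfur should be weak and that the five atoms could reach one another without trouble. The forecaster thought the methyl group on C1 would steady partial positive character there, so it expected an easy shift. For the reaction energy, the forecaster argued that the new bond to oxygen should be worth more than the bond lost. It expected the loss of double-bond character between sulfur and oxygen, with a less substituted alkene, to outweigh that gain.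

Now a convention: unless something else is named, an energy here is an electronic energy at ωB97M-V/def2-TZVP on geometries from B3LYP-D3(BJ)/def2-SVP in the gas phase, and a barrier is counted from the reactant at its lowest located minimum. On the climb, the blind forecast of 23.0 kcal/mol for the barrier in electronic energy above the reactant at its lowest located minimum at ωB97M-V/def2-TZVP//B3LYP-D3(BJ)/def2-SVP in the gas phase came out 0.8 kcal/mol too low, which counts as a hit. On the balance of the two sides, the blind forecast of 6.0 kcal/mol for the reaction energy in electronic energy between the separate, relaxed molecules of the two sides at ωB97M-V/def2-TZVP//B3LYP-D3(BJ)/def2-SVP in the gas phase came out 5.9 kcal/mol too high.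

What does the same geometry give at other levels? The calculation finds that the same saddle point gives a barrier in electronic energy above the reactant at its lowest located minimum in the gas phase of 11.5 kcal/mol at B3LYP-D3(BJ)/def2-SVP, 18.0 kcal/mol at B3LYP-D3(BJ)/def2-TZVP, 24.8 kcal/mol at ωB97X-D/def2-TZVP and 23.8 kcal/mol at ωB97M-V/def2-TZVP. Against the geometry's own level, going from B3LYP-D3(BJ)/def2-SVP to B3LYP-D3(BJ)/def2-TZVP//B3LYP-D3(BJ)/def2-SVP, in electronic energy in the gas phase, raises the barrier by 6.6 kcal/mol. Likewise, going from B3LYP-D3(BJ)/def2-SVP to ωB97X-D/def2-TZVP//B3LYP-D3(BJ)/def2-SVP, in electronic energy in the gas phase, raises the barrier by 13.4 kcal/mol.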